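What the forecaster could see was the drawing, with the bonds that change marked, and no number from any calculation: `C1CC[S:8]CC1.[CH3:3][Br:7]>>C1CC[S+:8]([CH3:3])CC1.[Br-:7]`. As drawn, from left to right, this step is a bimolecular alkylation of a sulfide by an alkyl halide to a sulfonium salt. Partner A is `C1CC[S:8]CC1`, which bears S8, and partner B is `[CH3:3][Br:7]`, which bears C3 and Br7. Partner A is a saturated ring of six atoms, one of them sulfur, with a methylene group on each side of that sulfur. Partner B is a methyl group on bromine. Both are neutral as drawn. On the right the sulfur carries three carbons and a positive charge, and bromide stands alone as an anion. Two things must happen in this step: S8-C3 forms and C3-Br7 breaks. The drawing leaves open how high the climb is and what the molecules look like at the top of it.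

The forecaster reasoned that the ring sulfur would be soft and polarizable, and that the methylene groups beside it would neither give nor withdraw much. The forecaster thought that such a sulfur would be only a moderately strong nucleophile. The forecaster expected an unbranched methyl carbon to be open to attack from the back, and it expected bromide to leave well. To the forecaster, bringing two molecules together should cost free energy as well. These points should, in the forecaster's view, lead to one figure for the barrier. The forecaster argued that the polar medium would pull the top of the path toward the reactants, since ions form from neutral molecules. The forecaster reasoned that a large attacking sulfur would make for a long new bond, so that neither bond would be near its normal length. The forecaster concluded that the transition state would be central, and it guessed a definite length for each of the two changing bonds.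

Now the optimised structures, one bond at a time. The bond to bromine starts from C3-Br7 measuring 1.97 Å at the reactant end of the path. The structure at the top then has C3-Br7 measuring 2.45 Å at the transition state. The forecast of 2.45 Å for C3-Br7 is exactly the calculated value and counts as a hit.

The new bond to sulfur ends with S8-C3 measuring 1.81 Å at the product end of the path, and the structure on the way there has S8-C3 measuring 2.47 Å at the transition state. The forecast of 2.35 Å for S8-C3 is 0.12 Å shorter than the calculated value and counts as a hit. The three atoms involved make an angle S8-C3-Br7 of 178° at the transition state.

Lengths alone leave open how far each bond has come, so bond orders are the next thing to read. For these numbers, the bond orders are of Wiberg's kind, in the IAO basis and the charges are IAO charges, at B3LYP-D3(BJ)/ma-def2-SVP (with p functions on hydrogen). The calculation has an S8-C3 bond order of 0.40 at the transition state and a C3-Br7 bond order of 0.50. S8-C3 has covered 40% of the way to its product bond order, and C3-Br7 has covered 50% of the way to its product bond order. On average the two forming and breaking bonds stand at 45% of their change in bond order. The blind forecast that the transition state would be central holds: the saddle point is central. The path has a single stage.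

Charge moves between the two molecules on the way up: partner A has given up 0.34 e of charge at the transition state, and partner B has taken up 0.34 e of charge at the transition state. The orbitals of the two partners include the HOMO of partner A at -6.2 eV at B3LYP-D3(BJ)/ma-def2-SVP (with p functions on hydrogen) and the LUMO of partner B at -0.6 eV at B3LYP-D3(BJ)/ma-def2-SVP (with p functions on hydrogen). Pairing them the other way round, the gap from the HOMO of partner B to the LUMO of partner A at B3LYP-D3(BJ)/ma-def2-SVP (with p functions on hydrogen), 8.2 eV, is larger than the gap from the HOMO of partner A to the LUMO of partner B at B3LYP-D3(BJ)/ma-def2-SVP (with p functions on hydrogen), 5.6 eV.

Then comes the question anyone planning this reaction asks: how high is the climb? Barriers are counted from the separated molecules; unless something else is named they are given in free energy (low modes after Grimme, 1 atm), in a conductor-like polarizable continuum model of acetonitrile, at ωB97M-V/def2-TZVP//B3LYP-D3(BJ)/ma-def2-SVP (with p functions on hydrogen); the geometries were optimised in that medium too. Getting each partner into its shape for the transition state has a price: the electronic distortion energy of partner B at B3LYP-D3(BJ)/ma-def2-SVP (with p functions on hydrogen) in a conductor-like polarizable continuum model of acetonitrile, 20.7 kcal/mol, is larger than that of partner A, 0.4 kcal/mol. Against that price stands an electronic interaction energy of -10.8 kcal/mol between the two distorted partners at the transition state at B3LYP-D3(BJ)/ma-def2-SVP (with p functions on hydrogen) in a conductor-like polarizable continuum model of acetonitrile. Next comes a 10.2 kcal/mol barrier in electronic energy above the separated molecules at B3LYP-D3(BJ)/ma-def2-SVP (with p functions on hydrogen) in a conductor-like polarizable continuum model of acetonitrile. The step as a whole has a -4.1 kcal/mol reaction energy in free energy (low modes after Grimme, 1 atm) between the separate, relaxed molecules of the two sides at ωB97M-V/def2-TZVP//B3LYP-D3(BJ)/ma-def2-SVP (with p functions on hydrogen) in a conductor-like polarizable continuum model of acetonitrile. For the climb itself, the calculation arrives at a 27.8 kcal/mol barrier in free energy (low modes after Grimme, 1 atm) above the separated molecules at ωB97M-V/def2-TZVP//B3LYP-D3(BJ)/ma-def2-SVP (with p functions on hydrogen) in a conductor-like polarizable continuum model of acetonitrile. The blind forecast of 23.0 kcal/mol for the barrier in free energy (low modes after Grimme, 1 atm) above the separated molecules at ωB97M-V/def2-TZVP//B3LYP-D3(BJ)/ma-def2-SVP (with p functions on hydrogen) in a conductor-like polarizable continuum model of acetonitrile lies 4.8 kcal/mol under the calculated value.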